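`C[CH:7](C)[NH:6][C:2](=O)[N:3](N)N`

The bonds to make and break all run between C7, N6, C2 and N3 in this drawing: `C[CH:7](C)[NH:6][C:2](=O)[N:3](N)N>>C[CH:7](C)[N:3](N)N.O=[C:2]=[NH:6]`. The steps of one class all share one pattern of changing bonds between the same elements; in this step a carbon-nitrogen bond forms, two carbon-nitrogen bonds break and a carbon-nitrogen single bond becomes a double bond; the members are steps that start from one molecule, taken from a public data set and computed anew. The sorting looks at the changing bonds and at which of them share an atom, at nothing beyond in the molecule; the members hold up to 10 non-hydrogen atoms.

C7-N3 has to form, while C7-N6 and N3-C2 have to break. The starting molecule, `C[CH:7](C)[NH:6][C:2](=O)[N:3](N)N`, is a urea with two different ends. Its carbonyl carbon C2 is drawn with a double bond to oxygen and single bonds to two nitrogens. On one side stands N6, which carries one hydrogen and the isopropyl group. C7 is the carbon of that group that is joined to N6, and it bears two methyl groups and one hydrogen. On the other side stands N3, which carries two amino groups and no hydrogen. The drawing has no formal charges. The isopropyl group has to pass from N6 to N3, across the carbonyl carbon between them. At the saddle point, C7, N6, C2 and N3 form a ring of four atoms. One molecule goes in and two come out. In `C[CH:7](C)[N:3](N)N`, N3 now bears the isopropyl group beside its two amino groups. The other product is isocyanic acid, `[NH:6]=[C:2]=O`, where N6-C2 rises to a double bond and C2 bears only N6 and the oxygen.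

On geometries from B3LYP-D3(BJ)/def2-SVP throughout: electronic energies in the gas phase, with barriers from the minimum at the reactant end of the path. At B3LYP/def2-SVP this step's barrier is 72.1 kcal/mol, at B3LYP-D3(BJ)/def2-SVP 70.6 kcal/mol: a move by -1.5 kcal/mol. Its class, 162 steps computed alike, has a median of -0.7 kcal/mol for that change, with eight of ten from -1.6 kcal/mol to +0.2 kcal/mol: this step lies inside that span. The class's median move, -0.7 kcal/mol, is smaller than the allowance, so it is the allowance that counts; take the barrier at B3LYP/def2-SVP of a next step computed alike and add the median of its class; the barrier at B3LYP-D3(BJ)/def2-SVP should lie within 0.9 kcal/mol of that: of the steps counted, eight of ten or more bear that out. If nothing is added, this step's barrier at B3LYP/def2-SVP is 1.5 kcal/mol off the one at B3LYP-D3(BJ)/def2-SVP; with the median added the sum reads 71.4 kcal/mol and misses by 0.8 kcal/mol: within the allowance. This step belongs to the 162 steps counted.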